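On seeing `[CH:4]#[N+:5][NH-:8].C[C:6]#[C:3]c1cc(F)cc(F)c1>>C[c:6]1[cH:4][n:5][nH:8][c:3]1-c1cc(F)cc(F)c1`, the forecaster thought that the two ends of the three-atom chain would close onto the triple bond in the same transition state.

As drawn, from left to right, this step is a 1,3-dipolar cycloaddition of a nitrile imine to an alkyne.

Partner A is `[CH:4]#[N+:5][NH-:8]`, which bears C4, N5 and N8, and partner B is `C[C:6]#[C:3]c1cc(F)cc(F)c1`, which bears C3 and C6. Reading the drawing, C4 is the end of partner A that carries a hydrogen and a triple bond to N5, and N8 is the other end, with its own hydrogen and a formal negative charge. N5 stands in the middle with a formal positive charge. In partner B the triple bond joins C6, which bears the methyl group, to C3, which bears the ring with two fluorines. Two bonds form, C4-C6 and N8-C3, and the new ring holds five atoms: C4, N5, N8, C3 and C6.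

The forecaster reasoned that C4 should be the more nucleophilic end of partner A, with the larger share of its highest occupied orbital. It reasoned, mistakenly, that C3 should be the more electrophilic alkyne carbon, next to a ring that would pull electrons away; such a ring in fact makes the far carbon, C6, the more electrophilic one. The forecaster concluded that this pairing would send the stronger nucleophile to what it took for the less activated carbon, and that N8 would have to reach toward a carbon shielded by the aryl ring. From that supposed mismatch one would expect unequal bonds at the transition state, with C4-C6 noticeably shorter than N8-C3. The forecaster argued that the methyl group on C6 should make attack there slightly dearer, and that the two fluorines should partly make up for this on the nitrogen side. The forecaster reasoned that partner A should be reactive and that the closing of an aromatic ring should release a great deal of energy, so the transition state should come early, with both forming bonds still long. It expected the binding of the two partners in their complex to add to the climb, and it guessed a barrier from that complex on that footing.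

Now to the calculation, which locates a saddle point with a single imaginary frequency of 393i cm-1. In that mode, C4-C6 makes up 74% of the stretching of the two forming bonds in the imaginary mode, and N8-C3 makes up 26% of the stretching of the two forming bonds in the imaginary mode.

Next come the two contacts themselves. The calculation finds a C4-C6 distance of 2.30 Å at the transition state; the forecast of 2.18 Å for C4-C6 is 0.12 Å shorter than the calculated value and counts as a hit. On the nitrogen side the optimised structure has an N8-C3 distance of 2.47 Å, and the forecast of 2.42 Å for N8-C3 is 0.05 Å shorter than the calculated value and counts as a hit. The finished ring carries a C4-C6 distance of 1.42 Å at the product end of the path and an N8-C3 distance of 1.37 Å.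

How far have the bonds come by the saddle point? For this question, by bond order is meant the Wiberg bond order in the IAO basis, by charge the IAO charge, at B3LYP-D3(BJ)/def2-SVP. The two new bonds appear as C4-C6 with a bond order of 0.24 at the transition state and N8-C3 with a bond order of 0.17. Among the bonds already present in the partners are N5-N8 with a bond order of 1.51, C4-N5 with a bond order of 2.13 and C6-C3 with a bond order of 2.51. Put as progress, C4-C6 has made 18% of its change in bond order, and N8-C3 has made 14% of its change in bond order. The two forming bonds have made 16% of their change in bond order on average, with a synchronicity of 0.88 at the transition state. C4-C6 and N8-C3 are about equally far along at the transition state. Along the path the bonds change in one stage. The blind forecast that the transition state would be early holds: the saddle point is early.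

The charges on the reacting atoms come next. The carbon end of partner A runs from -0.23 e on C4 at the reactant end of the path to -0.14 e on C4 at the transition state. Its nitrogen end runs from -0.40 e on N8 at the reactant end of the path to -0.35 e on N8 at the transition state. On partner B the methyl-bearing carbon runs from -0.03 e on C6 at the reactant end of the path to -0.04 e on C6 at the transition state. The ring-bearing carbon runs from -0.07 e on C3 at the reactant end of the path to -0.06 e on C3 at the transition state.

That leaves the energies, and here the level is ωB97M-V/def2-TZVP//B3LYP-D3(BJ)/def2-SVP in the gas phase, energies are told in electronic energy and a barrier is measured from the complex of the two partners, save where something else is named. The whole step comes to a reaction energy of -104.1 kcal/mol at ωB97M-V/def2-TZVP//B3LYP-D3(BJ)/def2-SVP in the gas phase, in electronic energy, between the minima at the two ends of the path. The climb to the saddle point comes out as a barrier of 14.5 kcal/mol at ωB97M-V/def2-TZVP//B3LYP-D3(BJ)/def2-SVP in the gas phase, in electronic energy, above the complex of the two partners. The blind forecast of 14.0 kcal/mol for the barrier in electronic energy above the complex of the two partners at ωB97M-V/def2-TZVP//B3LYP-D3(BJ)/def2-SVP in the gas phase lies 0.5 kcal/mol under the calculated value and counts as a hit.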